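Start with what the forecaster could see: two structures, the bonds that change, the level, the medium and the question asked. What could it not see? Any number of the calculation. So put yourself in that seat and look at the step as drawn: `COC(OC)[C@H:9]([CH:4]=[CH2:2])[N+:5](C)(C)[O-:6]>>COC(OC)/[CH:9]=[CH:4]\[CH2:2][O:6][N:5](C)C`.

As drawn, from left to right, this step is a [2,3]-Meisenheimer rearrangement of an allylic amine oxide.

Read the drawing with me. In the reactant, N5 carries two methyl groups and a formal positive charge, and it is bonded to O6, which carries the formal negative charge. N5 is also bonded to C9. C9 holds two further carbon groups: a carbon with two methoxy groups, and C4, which is double-bonded to the end carbon C2. Which bonds have to change? C2-O6 forms and C9-N5 breaks. C4-C9 rises to a double bond and C2-C4 drops to a single bond. N5 and O6 stay bonded to each other, so in the product O6 links C2 to N5.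

What would you reason from that? The forecaster reasoned that O6 would attack C2 while C9-N5 broke, in one concerted shift. The forecaster reasoned that the separated charges on N5 and O6 would collapse into a neutral product with a strong new carbon-oxygen bond. The forecaster argued that this collapse would make the step exergonic. The forecaster concluded that the transition state should therefore sit near the middle of the path. The forecaster guessed a length for each of the two bonds at the transition state, with C2-O6 expected to be the shorter. It also guessed a height for the free-energy barrier.

Now to the calculation, and to the geometry before anything else. The saddle point shows a single imaginary frequency of 144i cm-1. Which motion is that? Of the stretching of the two forming and breaking bonds in the imaginary mode, C2-O6 makes up 64%.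

Take the bond that breaks. The calculation has C9-N5 measuring 1.55 Å at the reactant end of the path, and then C9-N5 measuring 2.22 Å at the transition state. The forecast of 2.25 Å for C9-N5 came out 0.03 Å too long, which counts as a hit.

And the bond that forms? The optimised product has C2-O6 measuring 1.42 Å at the product end of the path, which you can set beside C2-O6 measuring 2.29 Å at the transition state. For this distance, the forecast of 2.05 Å for C2-O6 came out 0.24 Å too short.

Lengths are one measure. Now add two others. Bond orders are Wiberg bond orders in the IAO basis and charges are IAO charges, at B3LYP-D3(BJ)/def2-SVP. The computed structure shows C2-O6 with a bond order of 0.26 at the transition state and C9-N5 with a bond order of 0.33. Beside them stand C4-C9 with a bond order of 1.36 and C2-C4 with a bond order of 1.60. How much of the change is that? C2-O6 has made 26% of its change in bond order, and C9-N5 has made 62% of its change in bond order. On average the two forming and breaking bonds stand at 44% of their change in bond order. The blind forecast that the transition state would be central holds: this is a central transition state. At the transition state, C9-N5 is further along than C2-O6.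

Now the charges, each atom beside its own reactant value. Begin with the two atoms that end up bonded to each other. You read a charge of -0.71 e on O6 at the reactant end of the path, paired with a charge of -0.46 e on O6 at the transition state. Its partner shows a charge of -0.29 e on C2 at the reactant end of the path, paired with a charge of -0.20 e on C2 at the transition state. Then come the two atoms that part company. Here you read a charge of 0.28 e on N5 at the reactant end of the path, paired with a charge of 0.17 e on N5 at the transition state. The last pair is a charge of -0.04 e on C9 at the reactant end of the path, set beside a charge of -0.14 e on C9 at the transition state.

That leaves the energies. What follows is free energy (low modes after Grimme, 1 atm) at ωB97M-V/def2-TZVP on geometries from B3LYP-D3(BJ)/def2-SVP in the gas phase, with each barrier counted from the minimum at the reactant end of the path, wherever nothing else is named. Start with the two ends: the calculation gives a reaction energy of -17.6 kcal/mol in free energy (low modes after Grimme, 1 atm) between the minima at the two ends of the path at ωB97M-V/def2-TZVP//B3LYP-D3(BJ)/def2-SVP in the gas phase. What about the climb itself? Keeping the structures of the saddle point and of the minima on both sides as B3LYP-D3(BJ)/def2-SVP gave them, the barrier in free energy (low modes after Grimme, 1 atm) above the minimum at the reactant end of the path in the gas phase is 11.0 kcal/mol at B3LYP-D3(BJ)/def2-SVP, 22.0 kcal/mol at M06-2X/6-31G(d), 14.3 kcal/mol at PBE0-D3(BJ)/def2-SVP, 14.7 kcal/mol at PBE0-D3(BJ)/def2-TZVP and 20.6 kcal/mol at ωB97M-V/def2-TZVP. The blind forecast of 22.0 kcal/mol for the barrier in free energy (low modes after Grimme, 1 atm) above the minimum at the reactant end of the path at ωB97M-V/def2-TZVP//B3LYP-D3(BJ)/def2-SVP in the gas phase came out 1.4 kcal/mol too high, which counts as a hit.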